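Student: When these two molecules meet, which new bond gets going first, and how much energy does the step take?

Tutor: Let us begin with the drawing: `[CH:6]#[N+:4][NH-:2].C/[CH:1]=[N:9]/c1ccccc1>>C[C@@H:1]1[NH:2][N:4]=[CH:6][N:9]1c1ccccc1`. Partner A is `[CH:6]#[N+:4][NH-:2]`, which bears N2, N4 and C6, and partner B is `C/[CH:1]=[N:9]/c1ccccc1`, which bears C1 and N9. In partner A, C6 carries one hydrogen and a triple bond to N4, which bears the formal positive charge; N2, next to it, carries one hydrogen and the formal negative charge. In partner B, C1 carries a methyl group and a hydrogen, and N9 at the other end of the double bond carries a phenyl ring. Two bonds form, C6-N9 and N2-C1. The product is drawn as a ring of five atoms. In it, N9-C1 drops to a single bond, and C6-N4 is drawn double.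

As drawn, from left to right, this step is a 1,3-dipolar cycloaddition of a nitrile imine to an imine.

Several things stay open from the drawing alone. Do the two new bonds grow in step, or does one run ahead? Which partner hands electrons to the other? How high is the climb, and where does the step end?

Take the geometry. The computed saddle point shows lengths of 2.00 Å for C6-N9 and 2.58 Å for N2-C1 at the transition state. In the product those bonds settle at C6-N9 measuring 1.39 Å at the product end of the path and N2-C1 measuring 1.48 Å.

For the next question, the charges are IAO charges and the bond orders are of Wiberg's kind, in the IAO basis, at B3LYP-D3(BJ)/def2-SVP. How far has each new bond come? The optimised structure has a bond order of 0.37 for C6-N9 at the transition state and a bond order of 0.12 for N2-C1. C6-N9 stands at 33% of its change in bond order, and N2-C1 stands at 11% of its change in bond order. As for the sequence, along the path C6-N9 changes before N2-C1. Is there an intermediate on the way? The path runs in two stages through a single transition state, with no minimum between them. Where on the road from reactants to product does the saddle point lie? The transition state is early, and the two forming bonds have made 22% of their change in bond order on average at the transition state.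

Now the electrons. Partner B has given up 0.16 e of charge at the transition state, and partner A has taken up 0.16 e of charge at the transition state.

What does it cost to bend each partner into its shape at the saddle point? The level is ωB97M-V/def2-TZVP//B3LYP-D3(BJ)/def2-SVP in the gas phase and the energies are given in electronic energy, unless something else is named; a barrier is counted from the separated molecules. The electronic distortion energy of partner A at B3LYP-D3(BJ)/def2-SVP in the gas phase, 17.0 kcal/mol, is larger than that of partner B, 1.3 kcal/mol. Set against this cost stands an electronic interaction energy of -16.4 kcal/mol between the two distorted partners at the transition state at B3LYP-D3(BJ)/def2-SVP in the gas phase.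

What, then, is the height of the climb? The calculation gives a 4.5 kcal/mol barrier in electronic energy above the separated molecules at ωB97M-V/def2-TZVP//B3LYP-D3(BJ)/def2-SVP in the gas phase. The step ends, in the calculation, with a -62.4 kcal/mol reaction energy in electronic energy between the separate, relaxed molecules of the two sides at ωB97M-V/def2-TZVP//B3LYP-D3(BJ)/def2-SVP in the gas phase.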